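The forecaster had the drawn structures, the list of bonds that change, and the method to be used. It had no energy, no optimised geometry and no orbital picture from any calculation.

What do the structures show? Partner A is `[CH2:5]=[CH:3][C:7](=[CH2:4])F`, which bears C3, C4, C5 and C7, and partner B is `CC(=O)/[CH:6]=[CH:2]/Cl`, which bears C2 and C6. The fluorine stands on C7, an inner carbon of the four-carbon chain of partner A. In partner B the acetyl group stands on C6 and the chlorine on C2. The bond C5-C2 forms and the bond C4-C6 forms, so a ring of six carbons closes in the product `CC(=O)[C@H:6]1[CH2:4][C:7](F)=[CH:3][CH2:5][C@@H:2]1Cl`. Within that ring C3-C7 rises to a double bond, while each of the three original double bonds becomes a single bond.

How high should the climb be? The forecaster reasoned that the acetyl group would make partner B the taker of electrons and partner A the giver. It thought that the chlorine would help this uptake somewhat by induction, yet it expected the chlorine to stand in the way where C5 has to arrive. The fluorine was thought to push electron density toward C4 and to count for next to nothing overall. The forecaster judged the pairing of C4 with the acetyl-bearing C6 to be an imperfect electronic match. It also expected a heavy price in free energy for tying two free molecules into one. From all this it guessed a barrier somewhat above what a plain enone with an unsubstituted diene would need.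

Which of the new bonds should be the tighter one at the saddle point? The forecaster argued that C2 should carry the bigger acceptor coefficient, so that C5-C2 would be the more developed contact and C4-C6 would trail it. It expected the difference between the two to stay moderate. Both contacts were pictured as still long and the double bonds as only partly reorganised, so the forecaster concluded that the transition state would be early.

Now the geometry. The reacting atoms form a ring of six at an endo saddle point, with the acetyl carbonyl group s-cis to the reacting double bond beside it, and the path runs in one stage. The optimised structure has C5-C2 at 2.10 Å at the transition state. On this distance, the forecast of 2.20 Å for C5-C2 came out 0.10 Å too long, which counts as a hit. The other contact is found as C4-C6 at 2.42 Å. The forecast of 2.38 Å for C4-C6 came out 0.04 Å too short, which counts as a hit.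

How far have the bonds come? For what comes next, by bond order is meant the Wiberg bond order in the IAO basis, by charge the IAO charge, at B3LYP-D3(BJ)/def2-SVP. In these terms C5-C2 stands at 44% of its change in bond order at the transition state, and C4-C6 stands at 27% of its change in bond order. Across the pair, on average the two forming bonds stand at 35% of their change in bond order. As to where the saddle point lies on the path, the blind forecast that the transition state would be early holds: the saddle point is early.

What moves between the partners? Partner A has given up 0.11 e of charge at the transition state, and partner B has taken up 0.11 e of charge at the transition state.

The remaining question is the height. A word on conventions: the level is ωB97M-V/def2-TZVP//B3LYP-D3(BJ)/def2-SVP in the gas phase and the energies are given in free energy (harmonic, 1 M), unless something else is named; a barrier is counted from the separated molecules. The calculation arrives at a barrier in free energy (harmonic, 1 M) above the separated molecules at ωB97M-V/def2-TZVP//B3LYP-D3(BJ)/def2-SVP in the gas phase that comes to 31.5 kcal/mol. Against this number, the blind forecast of 27.0 kcal/mol for the barrier in free energy (harmonic, 1 M) above the separated molecules at ωB97M-V/def2-TZVP//B3LYP-D3(BJ)/def2-SVP in the gas phase came out 4.5 kcal/mol too low.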